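Let us start with what we can read off the board. We draw the azide `CS(=O)(=O)[N:1]=[N+:8]=[N-:3]` and the alkyne `FC(F)[C:6]#[CH:2]`. In the azide, N1 carries the methylsulfonyl group, N8 is the central atom of the chain, and N3 is the terminal nitrogen and carries no group. In the alkyne, a triple bond joins C6 to C2. C6 carries the difluoromethyl group, and C2 carries a hydrogen. Each molecule thus has a substituted end and an unsubstituted end, and the ends can pair up in two ways.

One way is drawn as `CS(=O)(=O)[N:1]=[N+:8]=[N-:3].FC(F)[C:6]#[CH:2]>>CS(=O)(=O)[n:1]1[n:8][n:3][cH:2][c:6]1C(F)F`. In it, N1-C6 forms and N3-C2 forms. We call this the substituted carbon at substituted nitrogen path. The other way is drawn as `CS(=O)(=O)[N:1]=[N+:8]=[N-:3].FC(F)[C:6]#[CH:2]>>CS(=O)(=O)[n:1]1[n:8][n:3][c:6](C(F)F)[cH:2]1`. Here N1-C2 forms and N3-C6 forms, and we call this the substituted carbon at terminal nitrogen path. Each product has a five-membered ring of three nitrogens and two carbons. The same atoms make up the ring on both paths: N1, N8, N3, C2 and C6. C6 and C2 simply trade places around it. In the product of the terminal nitrogen path, C2 lies between N1 and C6.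

So what is open? How far has each new bond come at each transition state? How high is each barrier? And where do the two transition states part company?

A word on terms: bond orders are Wiberg bond orders in the IAO basis and charges are IAO charges, at B3LYP-D3(BJ)/def2-SVP. Take the substituted carbon at substituted nitrogen path and ask which of its two new bonds has come further. In the calculation, at the transition state of the substituted carbon at substituted nitrogen path, N3-C2 and N1-C6 are about equally far along. Now we put the same question to the rival: which of N1-C2 and N3-C6 has come further? Here too we have a clear reply: at the transition state of the substituted carbon at terminal nitrogen path, N1-C2 and N3-C6 are about equally far along. And where along the reaction do these saddle points stand? We read from the optimised structures that the transition state is early in both paths.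

Now for the heights. Unless something else is named, an energy here is an electronic energy at ωB97M-V/def2-TZVP on geometries from B3LYP-D3(BJ)/def2-SVP in the gas phase and a barrier is counted from the separated molecules. Side by side, the barrier in electronic energy above the separated molecules at ωB97M-V/def2-TZVP//B3LYP-D3(BJ)/def2-SVP in the gas phase on the substituted carbon at substituted nitrogen path, 17.5 kcal/mol, and that on the substituted carbon at terminal nitrogen path, 18.3 kcal/mol, are about the same. Put as a gap, the barrier in electronic energy above the separated molecules at ωB97M-V/def2-TZVP//B3LYP-D3(BJ)/def2-SVP in the gas phase of the substituted carbon at terminal nitrogen path and that of the substituted carbon at substituted nitrogen path lie 0.8 kcal/mol apart, which counts as about the same. For the verdict, the substituted carbon at substituted nitrogen path and the substituted carbon at terminal nitrogen path lie too close to name a winner.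

What can we say about the two transition states themselves? We begin with the broad measures: the two paths are about the same in the mean share of their change in bond order that the two forming bonds have made, the charge on N1, the charge on N3 and the synchronicity, all at the transition state. The two alkyne carbons deserve a closer look, as each meets a different nitrogen on each path. How much charge does each of them carry? The calculation has a charge of -0.02 e on C6 at the transition state of the substituted carbon at substituted nitrogen path and a charge of -0.18 e on C2. Across the board, we write down a charge of -0.09 e on C6 at the transition state of the substituted carbon at terminal nitrogen path and a charge of -0.13 e on C2.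

The two products are different molecules as well, and we can set them next to each other: the reaction energy in electronic energy between the separate, relaxed molecules of the two sides at ωB97M-V/def2-TZVP//B3LYP-D3(BJ)/def2-SVP in the gas phase on the substituted carbon at substituted nitrogen path, -67.4 kcal/mol, is higher than that on the substituted carbon at terminal nitrogen path, -69.7 kcal/mol. Last on the board go the barriers from the method behind the geometries: the barrier in electronic energy above the separated molecules at B3LYP-D3(BJ)/def2-SVP in the gas phase on the substituted carbon at substituted nitrogen path, 9.6 kcal/mol, is lower than that on the substituted carbon at terminal nitrogen path, 12.5 kcal/mol.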